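Two nitrile oxides, the vinyl compound `C=C[C:2]#[N+:6][O-:1]` and the ethyl compound `CC[C:2]#[N+:6][O-:1]`, meet the same alkyne, `[CH:9]#[C:8]B(OC)OC`. In both, the group that varies sits directly on C2, the carbon of the nitrile oxide. The boron with its two methoxy groups sits on the alkyne carbon C8, and the terminal alkyne carbon C9 bears hydrogen. Labelled for the vinyl member, the reaction is `C=C[C:2]#[N+:6][O-:1].COB(OC)[C:8]#[CH:9]>>C=C[c:2]1[n:6][o:1][c:8](B(OC)OC)[cH:9]1`. Two bonds form, C2-C9 and O1-C8, and the atoms C2, N6, O1, C8 and C9 end up in a five-membered ring. The varied group therefore stands on an atom that gains a bond.

The forecaster reasoned that the empty orbital on boron would make the alkyne electron-poor, so that the filled orbital of the dipole should lead the frontier interaction. From the structures, the ethyl group should raise that filled orbital a little and leave the dipole free to bend at C2 and N6. The forecaster reasoned that the vinyl group would conjugate with the carbon-nitrogen triple bond, and that part of this stabilisation would be lost as C2 bends. The forecaster expected the vinyl group to draw the filled orbital out onto the alkene, and that shift would be a disadvantage toward an electron-poor partner. The forecaster concluded that the ethyl member should have the lower barrier, and it guessed a figure for the gap.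

For the energies, unless something else is named, barriers are counted from the separated molecules and given in electronic energy, in the gas phase, at ωB97M-V/def2-TZVP//B3LYP-D3(BJ)/def2-SVP. The blind forecast that the ethyl member would have the lower barrier holds: the barrier in electronic energy above the separated molecules at ωB97M-V/def2-TZVP//B3LYP-D3(BJ)/def2-SVP in the gas phase for the vinyl member, 12.3 kcal/mol, is higher than that for the ethyl member, 11.2 kcal/mol. As to the size of the gap, the blind forecast of 1.5 kcal/mol for the gap by which the ethyl member would lie below the other, both barriers taken in electronic energy above the separated molecules at ωB97M-V/def2-TZVP//B3LYP-D3(BJ)/def2-SVP in the gas phase, came out 0.4 kcal/mol too large, which counts as a hit. In the calculation, the barrier in electronic energy above the separated molecules at ωB97M-V/def2-TZVP//B3LYP-D3(BJ)/def2-SVP in the gas phase of the vinyl member lies 1.1 kcal/mol above that of the ethyl member.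

Each member's transition state comes next. The bond orders are of Wiberg's kind, in the IAO basis, at B3LYP-D3(BJ)/def2-SVP. The bond to ask about is C2-C9, which starts at the atom bearing the varied group, and O1-C8 closes the ring on the other side. Across the pair, the two members are about the same in the C2-C9 distance, the O1-C8 distance, the mean share of their change in bond order that the two forming bonds have made and the synchronicity, all at the transition state. On the position along the path, the transition state is early in both members.

The step ends at `C=Cc1cc(B(OC)OC)on1` for the vinyl member and at `CCc1cc(B(OC)OC)on1` for the ethyl member. Between the two sides of the step, the reaction energy in electronic energy between the separate, relaxed molecules of the two sides at ωB97M-V/def2-TZVP//B3LYP-D3(BJ)/def2-SVP in the gas phase for the ethyl member, -79.9 kcal/mol, and that for the vinyl member, -80.8 kcal/mol, are about the same.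

The geometry calculations supply two further barriers. The vinyl member has a barrier for the vinyl member of 6.9 kcal/mol in electronic energy above the separated molecules at B3LYP-D3(BJ)/def2-SVP in the gas phase. The ethyl member has a barrier for the ethyl member of 5.9 kcal/mol in electronic energy above the separated molecules at B3LYP-D3(BJ)/def2-SVP in the gas phase.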